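What could the forecaster see? It saw the structures, the list of bonds that change, the level and the medium. It saw no energy, no length and no charge from the calculation. The reaction in front of it was this: `C[C@@H]1[CH2:5][C@@H:8]1[C@@H:3](C)[OH:9]>>C[C@H]([CH2:5][OH:9])/[CH:8]=[CH:3]\C`.

Start with what the drawing settles. On the left, C5 and C8 belong to a three-membered ring, and the third ring carbon bears a methyl group. C8 carries C3, and C3 bears a methyl group and the hydroxyl oxygen O9. On the right the ring is gone: O9 stands on C5, and C8 and C3 are joined by a double bond. Nothing is added and nothing is lost. Two bonds break, C8-C5 and C3-O9; one forms, O9-C5; and C3-C8 rises to a double bond.

What would such a shift cost, and what would its saddle point look like? Here only expectation was available. The forecaster pictured the hydroxyl group moving across a cyclic arrangement of C3, C8, C5 and O9. It reasoned that no low-energy concerted pathway would be open to this shift. The forecaster argued that C3-O9 would have to be largely broken before O9-C5 could form, and that the ring would have to open at the same time. It expected the methyl groups to give some help to the cationic character developing at C3. It expected a large separation of charge between a cation-like carbon array and a hydroxide-like oxygen. The forecaster thought that only a four-center geometry would hold those charges together, and it reasoned that nothing around the molecule would help them. The forecaster concluded that this separation of charge would govern the barrier. The forecaster judged the bond changes to be strongly coupled, so it expected a transition state roughly midway. The forecaster pictured the oxygen bridging both carbons nearly symmetrically, with the breaking bond stretched and the forming bond still long.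

Before any energy can mean anything, its ground has to be named: barriers are counted from the minimum at the reactant end of the path; unless something else is named they are given in electronic energy, in the gas phase, at ωB97M-V/def2-TZVP//B3LYP-D3(BJ)/def2-SVP. What does the step give back or cost overall? The calculation gives a -1.3 kcal/mol reaction energy in electronic energy between the minima at the two ends of the path at ωB97M-V/def2-TZVP//B3LYP-D3(BJ)/def2-SVP in the gas phase.

How high is the pass between those two ends? The computed climb comes to a barrier of 81.9 kcal/mol in electronic energy above the minimum at the reactant end of the path at ωB97M-V/def2-TZVP//B3LYP-D3(BJ)/def2-SVP in the gas phase. The blind forecast of 48.0 kcal/mol for the barrier in electronic energy above the minimum at the reactant end of the path at ωB97M-V/def2-TZVP//B3LYP-D3(BJ)/def2-SVP in the gas phase lies 33.9 kcal/mol under the calculated value.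

Where does the oxygen stand at that summit? Two distances have to be known: the one to the carbon it is reaching for and the one to the carbon it is leaving. For the new bond, the yardstick is the finished bond, O9-C5 at 1.41 Å at the product end of the path. Against it stands O9-C5 at 1.95 Å at the transition state. The forecast of 2.10 Å for O9-C5 is 0.15 Å longer than the calculated value and counts as a hit.

And the bond the oxygen leaves? The reference here is C3-O9 at 1.42 Å at the reactant end of the path. Next to that comes C3-O9 at 1.59 Å at the transition state. The forecast of 1.95 Å for C3-O9 is 0.36 Å longer than the calculated value. The oxygen bridge is less symmetric than the forecaster pictured, with O9 closer to C3 than to C5.

The ring bond still needs its numbers. C8-C5 has its own pair of values, C8-C5 at 1.51 Å at the reactant end of the path and C8-C5 at 2.31 Å at the transition state.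

Distances between different pairs of atoms are hard to set side by side, and a common measure is needed: by bond order is meant the Wiberg bond order in the IAO basis, by charge the IAO charge, at B3LYP-D3(BJ)/def2-SVP. What values does that measure take for the three bonds that form or break? The calculation finds an O9-C5 bond order of 0.43 at the transition state, a C8-C5 bond order of 0.36 and a C3-O9 bond order of 0.70. Between the two carbons of the coming double bond there is a C3-C8 bond order of 1.21.

How far has each change come on its own scale? O9-C5 stands at 44% of its change in bond order. C8-C5 stands at 63% of its change in bond order. C3-O9 stands at 27% of its change in bond order. The forecaster's guess that C3-O9 would be largely broken before O9-C5 could form does not hold.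

Which of these bonds runs in front? C8-C5 is further along than O9-C5 at the transition state, and at the transition state, C3-O9 is less advanced than C8-C5. What, then, is the sequence over the whole path? Along the path C3-O9 lags behind C8-C5, and along the path the bonds change in one stage.

One question remains: where does the saddle point stand as a whole? The three forming and breaking bonds have made 45% of their change in bond order on average at the transition state. The blind forecast that the transition state would be central holds: this is a central transition state.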